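I start with what is drawn. The methoxymethyl member is `COC/[CH:4]=[CH:8]/[CH:3]=[CH:2]/C.FC(F)C[CH:6]=[O:9]>>COC[C@@H:4]1[CH:8]=[CH:3][C@H:2](C)[C@H:6](CC(F)F)[O:9]1`. The methoxy member is `CO/[CH:4]=[CH:8]/[CH:3]=[CH:2]/C.FC(F)C[CH:6]=[O:9]>>CO[C@H:4]1[CH:8]=[CH:3][C@@H:2](C)[C@@H:6](CC(F)F)[O:9]1`. In both, C2 carries a methyl group and C6 is the aldehyde carbon with its difluoroethyl chain. On C4 I find the one change: a methoxymethyl group in `C/[CH:2]=[CH:3]/[CH:8]=[CH:4]/COC`, a methoxy group in `C/[CH:2]=[CH:3]/[CH:8]=[CH:4]/OC`. C4 is a reacting atom: it gains the new bond to O9. In the methoxy member an oxygen sits directly on C4. In the methoxymethyl member a saturated carbon stands between that oxygen and C4. C2-C6 forms and C4-O9 forms, and a ring of six atoms closes. C3-C8 rises to a double bond. C2-C3 drops to a single bond, C8-C4 drops to a single bond, and C6-O9 drops to a single bond.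

From the structures one would expect the directly attached oxygen to push electron density into the diene. The forecaster reasoned that this should raise the diene's highest occupied orbital and concentrate coefficient at C2. It argued that the aldehyde carbon C6 would attack exactly there. The forecaster thought the methoxymethyl group would act like a plain alkyl group. It concluded that the methoxy member would have the lower barrier. It guessed a size for the gap too.

What follows is electronic energy at ωB97M-V/def2-TZVP on geometries from B3LYP-D3(BJ)/def2-SVP in the gas phase, with each barrier counted from the separated molecules, wherever nothing else is named. The blind forecast that the methoxy member would have the lower barrier holds: the barrier in electronic energy above the separated molecules at ωB97M-V/def2-TZVP//B3LYP-D3(BJ)/def2-SVP in the gas phase for the methoxy member, 17.3 kcal/mol, is lower than that for the methoxymethyl member, 21.2 kcal/mol. On the size of the gap, the blind forecast of 4.0 kcal/mol for the gap by which the methoxy member would lie below the other, both barriers taken in electronic energy above the separated molecules at ωB97M-V/def2-TZVP//B3LYP-D3(BJ)/def2-SVP in the gas phase, came out 0.1 kcal/mol too large, which counts as a hit. Setting the two members side by side, the barrier in electronic energy above the separated molecules at ωB97M-V/def2-TZVP//B3LYP-D3(BJ)/def2-SVP in the gas phase of the methoxymethyl member lies 3.9 kcal/mol above that of the methoxy member.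

I turn to the two transition states and take the bonds one at a time. By bond order is meant the Wiberg bond order in the IAO basis, at B3LYP-D3(BJ)/def2-SVP. The group stands on C4. The bond to ask about next is C4-O9. C4-O9 at the transition state of the methoxymethyl member, 2.06 Å, is shorter than that bond at the transition state of the methoxy member, 2.15 Å. I check how far it has come. The share of its change in bond order that C4-O9 has made at the transition state of the methoxy member, 25%, is smaller than that at the transition state of the methoxymethyl member, 34%.

Now I go to the other end of the diene, to C2-C6. C2-C6 at the transition state of the methoxy member, 1.99 Å, is shorter than that bond at the transition state of the methoxymethyl member, 2.04 Å. Its share of the change comes next. The share of its change in bond order that C2-C6 has made at the transition state of the methoxy member, 51%, and that at the transition state of the methoxymethyl member, 48%, are about the same.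

I put the two new bonds of the methoxy member against each other. At the transition state of the methoxy member, C2-C6 is further along than C4-O9. Where does each transition state stand on the path? The transition state of the methoxy member is early, and the transition state of the methoxymethyl member is central.

Where does each step end? The reaction energy in electronic energy between the separate, relaxed molecules of the two sides at ωB97M-V/def2-TZVP//B3LYP-D3(BJ)/def2-SVP in the gas phase for the methoxymethyl member, -29.4 kcal/mol, is higher than that for the methoxy member, -30.7 kcal/mol. I have one further pair of barriers to place. The barrier in electronic energy above the separated molecules at B3LYP-D3(BJ)/def2-SVP in the gas phase for the methoxymethyl member, 14.1 kcal/mol, is higher than that for the methoxy member, 11.7 kcal/mol.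

Does the C4-O9 distance at the transition state go along with the barrier here?

In this pair the lower barrier in electronic energy above the separated molecules at ωB97M-V/def2-TZVP//B3LYP-D3(BJ)/def2-SVP in the gas phase goes with the longer C4-O9 distance at the transition state.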